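`Clc1ccc([N:5]=[N+:6]=[N-:1])cc1.Clc1cccc([C:4]#[N:8])c1`

We start with what is drawn. N5 of the azide group sits on a benzene ring that carries chlorine para to it, and C4 of the cyano group sits on a second benzene ring that carries chlorine meta to it. The azide chain runs N5, N6, N1, with a formal plus charge on N6 and a formal minus charge on N1. C4 and N8 share a triple bond. Here is the step: `Clc1ccc([N:5]=[N+:6]=[N-:1])cc1.Clc1cccc([C:4]#[N:8])c1>>Clc1ccc(-[n:5]2[n:6][n:1][n:8][c:4]2-c2cccc(Cl)c2)cc1`. The step drawn here, read from left to right, is a 1,3-dipolar cycloaddition of an organic azide to a cyano group. Two bonds form, N5-C4 and N1-N8. The product carries a five-membered ring of four nitrogens and one carbon, and both chlorine-bearing rings stay attached to it.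

What do we ask of this? How high is the saddle point between the separated molecules and this product? When somebody quotes "the barrier", which number do they mean, and how far apart do the candidates lie? And where does the step end?

We fix the convention: the level is ωB97M-V/def2-TZVP//B3LYP-D3(BJ)/def2-SVP in the gas phase, the energies are given in electronic energy and a barrier is counted from the separated molecules, unless something else is named. The climb to the saddle point comes out as a 25.6 kcal/mol barrier at ωB97M-V/def2-TZVP//B3LYP-D3(BJ)/def2-SVP in the gas phase, in electronic energy, above the separated molecules.

Now we keep the same saddle point and change the kind of energy. Zero-point energy is the next entry, with a 26.2 kcal/mol barrier at ωB97M-V/def2-TZVP//B3LYP-D3(BJ)/def2-SVP in the gas phase, in electronic energy with zero-point energy, above the separated molecules. For enthalpy we write down a 25.9 kcal/mol barrier at ωB97M-V/def2-TZVP//B3LYP-D3(BJ)/def2-SVP in the gas phase, in enthalpy, above the separated molecules. Free energy comes next, and with harmonic vibrations the calculation places a 38.8 kcal/mol barrier at ωB97M-V/def2-TZVP//B3LYP-D3(BJ)/def2-SVP in the gas phase, in free energy (harmonic, 1 atm), above the separated molecules on the board.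

The treatment of low modes after Grimme gives each vibration an entropy between that of a harmonic oscillator and that of a free rotor, closer to the rotor the softer the vibration, while zero-point energy and enthalpy stay harmonic. With that treatment we arrive at a 40.7 kcal/mol barrier at ωB97M-V/def2-TZVP//B3LYP-D3(BJ)/def2-SVP in the gas phase, in free energy (low modes after Grimme, 1 atm), above the separated molecules. Changing the standard state then brings us to a 38.8 kcal/mol barrier at ωB97M-V/def2-TZVP//B3LYP-D3(BJ)/def2-SVP in the gas phase, in free energy (low modes after Grimme, 1 M), above the separated molecules. Back with harmonic vibrations, the same change of standard state leaves us with a 36.9 kcal/mol barrier at ωB97M-V/def2-TZVP//B3LYP-D3(BJ)/def2-SVP in the gas phase, in free energy (harmonic, 1 M), above the separated molecules.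

Now the end of the step. The reaction has a -22.2 kcal/mol reaction energy at ωB97M-V/def2-TZVP//B3LYP-D3(BJ)/def2-SVP in the gas phase, in electronic energy, between the minima at the two ends of the path. The step shows a -17.7 kcal/mol reaction energy at B3LYP-D3(BJ)/def2-SVP in the gas phase, in electronic energy, between the minima at the two ends of the path.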